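`[Pd:6]([CH2:2][CH2:4]c1cn([C@@H](CO)C2CC2)c(c(n1)Nc1c(C)cc(cc1C)C)=O)(<-[P:5](c1ccccc1)(c1ccccc1)c1ccccc1)[Br:3]`

Begin with the groups that sit on the metal, Pd6, in this step: `[Pd:6]([CH2:2][CH2:4]c1cn([C@@H](CO)C2CC2)c(c(n1)Nc1c(C)cc(cc1C)C)=O)(<-[P:5](c1ccccc1)(c1ccccc1)c1ccccc1)[Br:3]>>[PdH:6]<-1(<-[CH2:2]=[CH:4]1c1nc(Nc2c(cc(C)cc2C)C)c(=O)n(c1)[C@H](C1CC1)CO)(<-[P:5](c1ccccc1)(c1ccccc1)c1ccccc1)[Br:3]`. The ligands on Pd6 at the start include triphenylphosphine and bromide. Beside them, Pd6 holds C2, the end of a two-carbon chain whose other carbon, C4, bears a six-membered ring with two nitrogen atoms and a carbonyl. A neural network potential named OrbMol v2 provided both geometries and energies. An arrow shows a ligand atom that lends electrons to the metal, and arrows from neighbouring carbons stand for one side-on hold. What kind of step is this? The step is a beta-hydride elimination at palladium. By the drawing, Pd6-H4 forms, and C4-H4 breaks; C4 joins Pd6 as part of the bound alkene. The drawing omits it, but at the start H4 and C4 are already held by Pd6, an agostic contact. On Pd6, C2 lies opposite P5 at the start and the former H4 opposite Br3 at the end; forms with the ligands rearranged were not examined.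

The forecaster saw a note on the starting form, the drawing and the kind of step, and no number. It reasoned that the C4-H4 bond already leaned into the vacant site on Pd6, so much of the cost of reaching the metal had been paid and only a short slide of H4 onto Pd6 remained, which pointed to a small barrier. It judged that C2 opposite P5 set two strong donors against each other, and that the change relieved this, with a weaker, accepting alkene taking the place opposite P5 and H4 landing opposite Br3, a weak partner that suited a hydride. It saw the electron-poor ring on C4 weakening the C4-H4 bond and conjugating with the new alkene, though the same withdrawal made that alkene a somewhat poorer donor and a better acceptor. Bulk it set aside as remote, with the mesityl amino group and the cyclopropyl side chain doing little, the ring on C4 needing only a slight rotation, and no ring nitrogen or carbonyl touching the metal. It placed the end slightly uphill, a carbon-hydrogen bond and an agostic contact being traded for a hydride and a bound alkene. It pictured a late saddle, with Pd6-H4 all but formed and C4-H4 stretched well beyond its agostic value.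

Now turn to the calculation. How far has the hydrogen travelled? C4-H4 is 1.24 Å at the start and 1.65 Å at the saddle point, and Pd6-H4 is 1.55 Å at the saddle point and 1.52 Å at the end. On C4-H4 at the saddle point the forecaster gave 1.50 Å, which is 0.15 Å too short. The guess for Pd6-H4 in the transition structure, 1.57 Å, lay 0.02 Å too long. What of the carbon frame? Pd6-C4 is 2.26 Å at the start and 2.26 Å in the transition state. C2-C4 reads 1.40 Å at the saddle point, against 1.47 Å at the start and 1.36 Å at the end, and Pd6-C2 comes to 2.13 Å in the transition state, against 2.02 Å at the start and 2.29 Å at the end. And the two ligands? Pd6-P5 is 2.36 Å at the start, 2.30 Å in the transition structure and 2.25 Å at the end, and Pd6-Br3 is 2.45 Å at the start, 2.50 Å at the saddle and 2.54 Å at the end. The angle P5-Pd6-H4 runs from 87° at the transition state to 78° at the end.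

Turn next to the energies. OrbMol v2 approximates ωB97M-V/def2-TZVPD; a small network taught at this level on like steps corrected its electronic energies. Electronic energies hold no zero-point energy, and a hydrogen moves in this step. The measure is gas-phase electronic energy, from the first minimum. The path passes through a saddle point 1.1 kcal/mol above the start. The path started from one starting conformer. The second minimum sits 1.3 kcal/mol below the first. On the barrier the forecaster gave 4.5 kcal/mol, which is 3.4 kcal/mol too high. On the end minus the start the forecaster named 1.5 kcal/mol, which is 2.8 kcal/mol too high. In one direction, forward or back, the barrier is near the error of the method. The remaining steps of the cycle were not calculated.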